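`N#CC/[CH:4]=[CH:3]/[CH2:9][O:7][CH:5]=[CH2:2]>>N#CC[C@@H:4]([CH2:2][CH:5]=[O:7])[CH:3]=[CH2:9]`

`FC(F)/[CH:4]=[CH:3]/[CH2:9][O:7][CH:5]=[CH2:2]>>FC(F)[C@@H:4]([CH2:2][CH:5]=[O:7])[CH:3]=[CH2:9]`

One class holds both reactions shown: taken from left to right as drawn, either one is a Claisen-type [3,3]-sigmatropic rearrangement of an allyl vinyl or allyl aryl ether, sulfide or amine.

The cyanomethyl member and the difluoromethyl member share one chain of six atoms, C2, C5, O7, C9, C3 and C4. On the left-hand side of each stands an allyl vinyl ether: O7 is bonded to C5 of a vinyl unit, which ends in the methylene C2, and to C9 of an allyl unit, which has its double bond between C3 and C4. On the right-hand side of each stands an aldehyde that also carries a terminal alkene: C4 bears both C2, joined to the aldehyde carbon C5, and C3, doubly bonded to C9. The bond C2-C4 is new on the right-hand side, and O7-C9 is lost. C5-O7 and C9-C3 each rise to a double bond; C2-C5 and C3-C4 each drop to a single bond. The one group changed, cyanomethyl in the one member and difluoromethyl in the other, sits on C4 on both sides, directly on an atom whose bonds change.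

The four numbers rest on the structures optimised at B3LYP-D3(BJ)/def2-SVP; neither the kind of energy nor the medium changes: each number is an electronic reaction energy in the gas phase; reaction energies are ranked with their signs, the more negative being the lower, and not ranked at 1.0 kcal/mol or less apart; one definition serves both members: right-hand side less left-hand side, taken between the reactant and the product, each at its lowest located minimum.

At B3LYP/def2-SVP the cyanomethyl member shows a reaction energy of -14.6 kcal/mol, the difluoromethyl member one of -15.9 kcal/mol: the difluoromethyl member is lower in reaction energy by 1.3 kcal/mol.

At B3LYP-D3(BJ)/def2-SVP the reaction energy of the cyanomethyl member is -17.5 kcal/mol and that of the difluoromethyl member -18.0 kcal/mol; with a difference of 0.5 kcal/mol no lower member is named.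

The difluoromethyl member's reaction energy less the cyanomethyl member's equals the energy of an exchange on paper, in which the difluoromethyl member's reaction runs forwards and the cyanomethyl member's backwards.

As the level changes, the cyanomethyl member's reaction energy shifts by -2.9 kcal/mol, the difluoromethyl member's by -2.1 kcal/mol; with its sign, the difference is -1.3 kcal/mol before and -0.5 kcal/mol after the change, 0.8 kcal/mol apart.

From 1,517 reactions of this class 1,479 pairs were formed and counted: signs aside, the median is 1.5 kcal/mol for a reaction energy's shift and 0.7 kcal/mol for a difference's change, and 1.5 kcal/mol bounds the change in eight pairs out of ten; a lower member is named at B3LYP/def2-SVP in 1,088 pairs; at B3LYP-D3(BJ)/def2-SVP that member stays lower in 931, gives way in 5, and the call is too close in 152; that count includes this pair.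

For one more pair from the class, the difference at B3LYP/def2-SVP serves as the estimate at B3LYP-D3(BJ)/def2-SVP, to within 1.5 kcal/mol eight times out of ten; the ranking is kept in 931 of 1,088 ranked pairs; single reaction energies are shifted at least twice as much, 1.5 kcal/mol against 0.7 kcal/mol in the median; the counts compare one setting with the other and give no verdict on either level.

Held against that rule, this pair's difference changes by 0.8 kcal/mol, within the rule's 1.5 kcal/mol; and a ranking is possible at B3LYP/def2-SVP (the difluoromethyl member lower) but not at B3LYP-D3(BJ)/def2-SVP.

How often such an estimate holds was counted on some computed cases of the class; for further cases it may hold less often.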